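`FC(F)(F)[C:4]#[CH:6].Cl[B:9](Cl)[Cl:2]`

Three bonds are at stake in this step, C4-B9, C6-Cl2 and B9-Cl2, and you can find each of them in the reaction as drawn: `FC(F)(F)[C:4]#[CH:6].Cl[B:9](Cl)[Cl:2]>>FC(F)(F)/[C:4](=[CH:6]/[Cl:2])[B:9](Cl)Cl`. Start on the left side. What is the organic partner? It is an alkyne, `[CH:6]#[C:4]C(F)(F)F`, with its triple bond between C4 and C6. What does each of those two carbons carry? C6 is the terminal carbon, and it bears a hydrogen atom. C4 is the inner carbon, and it bears the trifluoromethyl group, three fluorine atoms on one carbon. And the other partner? That is boron trichloride, `Cl[B:9](Cl)[Cl:2]`, with B9 at the centre and three chlorine atoms on it. One of those three, Cl2, is the atom to keep your eye on. Now look at the right side, `FC(F)(F)/C(=C/Cl)B(Cl)Cl`, an alkene with a chlorine atom on one carbon and a boron atom on the other.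

The step drawn here, read from left to right, is a haloboration of an alkyne, boron and the halogen adding to one side over four centres.

Let us walk through it, bond by bond. C4-B9 forms: this new bond joins boron to the carbon that bears the trifluoromethyl group. C6-Cl2 forms: this new bond puts the chlorine atom on the carbon that bears the hydrogen atom. B9-Cl2 breaks: this is the bond that held Cl2 on boron. So two bonds form and one breaks, and the four atoms involved are C4, C6, B9 and Cl2. What about the bond between the two carbons? C4-C6 is drawn triple on the left and double on the right.

What does each reacting atom hold at the end? C4 holds the trifluoromethyl group, B9 and C6. C6 holds its hydrogen atom, Cl2 and C4. You can count the neighbours of B9 as well: on the left it has three chlorine atoms, on the right two chlorine atoms and C4, so it has three neighbours at both ends of the step. The two chlorine atoms that stay on B9 take no part in any bond change, and neither do the three fluorine atoms.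

How far a bond has come means the share that it has made of its change in Wiberg bond order between the path's two ends; energies are electronic, at B3LYP-D3(BJ)/def2-SVP, in the gas phase, counted from the complex of the two partners.

22.8 kcal/mol is the barrier, -21.0 kcal/mol the reaction energy.

At the saddle point C4-B9 measures 1.77 Å (bond order 0.57), C6-Cl2 measures 2.51 Å (bond order 0.20) and B9-Cl2 measures 1.91 Å (bond order 0.84).

There the three forming and breaking bonds have come 35% of their way on the mean; in its class, 35 steps computed alike, the median is 41% and eight of ten lie between 36% and 46%: this step lies at the lower edge of that span, within a point of its end.

These steps split at their median reaction energy, -12.2 kcal/mol: the more downhill half has its saddle points at a median of 40%, the other half at 43%: in this class the bonds have come less far at the saddle points of the more downhill steps; this step is of the more downhill half.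

Three classes computed alike, in the order of their median reaction energies, each with that median and with the median of how far the bonds have come at its saddle points: 80 steps of the kind an oxidation of a sulfide or thiophene at sulfur by a peracid: -41.9 kcal/mol, 26%; this step's own class, 35 steps: -12.2 kcal/mol, 41%; 49 steps of the kind a 1,5-shift of a silyl group between the two oxygens of a silyl enol ether of a 1,3-dicarbonyl compound: +0.7 kcal/mol, 50%.

On a next step of this step's class allow for 5 points to either side of the class's median: eight of ten or more of its steps lie within that; less far the more downhill that next step is. At the more reliable ωB97M-V/def2-TZVP the median reaction energy for the oxidation of a sulfide or thiophene at sulfur by a peracid would be about -52 kcal/mol in place of -41.9 kcal/mol.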